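Let us start with what is on the board. Here is the isopropyl member, `CC(C)/[CH:6]=[S+:3]/[O-:7].C[C:9]#[C:5]Br>>CC(C)[C@@H:6]1[S:3][O:7][C:9](C)=[C:5]1Br`, and here is the trifluoroacetyl member, `O=C(C(F)(F)F)/[CH:6]=[S+:3]/[O-:7].C[C:9]#[C:5]Br>>C[C:9]1=[C:5](Br)[C@@H:6](C(=O)C(F)(F)F)[S:3][O:7]1`. In both, one partner is an alkyne with bromine on C5 and a methyl group on C9. The other partner is a chain of three atoms: C6 is drawn doubly bonded to S3, S3 carries the positive charge and O7 the negative one. C6-C5 forms at one end of that chain and O7-C9 at the other, C6-S3 drops to a single bond, C5-C9 drops from a triple to a double bond, and the drawn product is a ring of five atoms.

The group that differs sits on C6 itself, an atom that gains a bond: isopropyl in one member, trifluoroacetyl in the other. In the trifluoroacetyl member, a carbonyl carbon is joined directly to C6. Everything else in the two drawings is the same. What does this exchange do to the barrier? What happens at the atoms of each new bond? Where does the step end?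

We fix our convention now: unless something else is named, barriers are counted from the separated molecules and given in electronic energy, in the gas phase, at ωB97M-V/def2-TZVP//B3LYP-D3(BJ)/def2-SVP. In the calculation, going from the isopropyl member to the trifluoroacetyl member raises the barrier in electronic energy above the separated molecules at ωB97M-V/def2-TZVP//B3LYP-D3(BJ)/def2-SVP in the gas phase by 2.1 kcal/mol, from 20.1 kcal/mol to 22.2 kcal/mol.

Now we look at the two transition states. The bond orders are of Wiberg's kind, in the IAO basis and the charges are IAO charges, at B3LYP-D3(BJ)/def2-SVP. How far along the path do they stand? The transition state is early in both members. We begin at the changed atom, with C6-C5. At C6, the charge on C6 at the transition state of the isopropyl member, -0.26 e, is more positive than that at the transition state of the trifluoroacetyl member, -0.35 e. At C5, the other end of this forming bond, the charge on C5 at the transition state of the isopropyl member, -0.25 e, is more negative than that at the transition state of the trifluoroacetyl member, -0.22 e. Then we go across to O7-C9. At O7, the charge on O7 at the transition state of the trifluoroacetyl member, -0.67 e, is more positive than that at the transition state of the isopropyl member, -0.72 e. What of C9 and the progress of the new bonds? The two members are about the same in the mean share of their change in bond order that the two forming bonds have made, the charge on C9 and the synchronicity, all at the transition state.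

Where does each member finish? Computed for the drawn products, the reaction energy in electronic energy between the separate, relaxed molecules of the two sides at ωB97M-V/def2-TZVP//B3LYP-D3(BJ)/def2-SVP in the gas phase for the trifluoroacetyl member, -58.1 kcal/mol, is higher than that for the isopropyl member, -59.8 kcal/mol. Another pair of barriers goes on the board: the barrier in electronic energy above the separated molecules at B3LYP-D3(BJ)/def2-SVP in the gas phase for the trifluoroacetyl member, 11.6 kcal/mol, is higher than that for the isopropyl member, 9.5 kcal/mol.

And the charge on O7 at the transition state: does it go with the barrier in this pair?

In this pair the lower barrier in electronic energy above the separated molecules at ωB97M-V/def2-TZVP//B3LYP-D3(BJ)/def2-SVP in the gas phase goes with the more negative charge on O7 at the transition state.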